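Two bonds have to be made in `C/[N:2]=[N+:9](\C)[N-:4]c1cc(F)cc(F)c1.Br[C:6]#[CH:3]>>C[N:2]1[N:9](C)[N:4](c2cc(F)cc(F)c2)[CH:3]=[C:6]1Br`: N2-C6 and N4-C3. As drawn, from left to right, this step is a 1,3-dipolar cycloaddition of an azimine to an alkyne. No bond is drawn as breaking outright; the other drawn changes lie in bond multiplicity. N2-N9, drawn double in `C/[N:2]=[N+:9](\C)[N-:4]c1cc(F)cc(F)c1`, drops to a single bond in the ring. C6-C3, drawn triple in `[CH:3]#[C:6]Br`, stands as a double bond in `C[N:2]1[C:6](Br)=[CH:3][N:4](c2cc(F)cc(F)c2)[N:9]1C`. The chain of three nitrogens runs from N2, which carries a methyl group, through N9, which carries a second methyl group and the formal positive charge, to N4, which carries the formal negative charge and a phenyl ring with two fluorine atoms. N9 stands between N2 and N4, so the two ends of the chain are the atoms that take up new bonds. C6 carries the bromine and C3 the hydrogen, so N2 ends up bonded to the bromine-bearing carbon and N4 to the carbon with the hydrogen. The product ring has five atoms: N2, N9, N4, C3 and C6. At the saddle point the reacting atoms also form a ring of five atoms.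

The saddle point and the minima on both sides were optimised at B3LYP-D3(BJ)/def2-SVP in gas phase. How high does that saddle point stand, how much energy separates the two sides, and by how much do these numbers differ from level to level? Throughout, energies are given in electronic energy at B3LYP-D3(BJ)/def2-SVP in the gas phase, unless something else is named, and a barrier is counted from the separated molecules. For this step the calculation finds a barrier in electronic energy above the separated molecules at B3LYP-D3(BJ)/def2-SVP in the gas phase that comes to 11.1 kcal/mol. Between the two sides it places a reaction energy of -61.2 kcal/mol in electronic energy between the separate, relaxed molecules of the two sides at B3LYP-D3(BJ)/def2-SVP in the gas phase.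

Three further levels were applied as single points to those optimised structures. Two keep the functional of the optimisation and exchange its basis set; the third keeps its basis set and exchanges the functional. Which barrier belongs to each of them, and which way does each shift run? The first exchange of basis set yields a barrier in electronic energy above the separated molecules at B3LYP-D3(BJ)/6-31G(d)//B3LYP-D3(BJ)/def2-SVP in the gas phase that comes to 9.7 kcal/mol. The two sides are then separated by a reaction energy of -61.4 kcal/mol in electronic energy between the separate, relaxed molecules of the two sides at B3LYP-D3(BJ)/6-31G(d)//B3LYP-D3(BJ)/def2-SVP in the gas phase. Set against B3LYP-D3(BJ)/def2-SVP, B3LYP-D3(BJ)/6-31G(d)//B3LYP-D3(BJ)/def2-SVP lowers the barrier, counted from the separated molecules, by 1.4 kcal/mol, both in electronic energy in the gas phase. The second exchange of basis set yields a barrier in electronic energy above the separated molecules at B3LYP-D3(BJ)/def2-TZVP//B3LYP-D3(BJ)/def2-SVP in the gas phase that comes to 14.6 kcal/mol. On the same geometries the two sides are separated by a reaction energy of -53.7 kcal/mol in electronic energy between the separate, relaxed molecules of the two sides at B3LYP-D3(BJ)/def2-TZVP//B3LYP-D3(BJ)/def2-SVP in the gas phase. Set against B3LYP-D3(BJ)/def2-SVP, B3LYP-D3(BJ)/def2-TZVP//B3LYP-D3(BJ)/def2-SVP raises the barrier, counted from the separated molecules, by 3.5 kcal/mol, both in electronic energy in the gas phase. Exchanging the functional yields a barrier in electronic energy above the separated molecules at ωB97X-D/def2-SVP//B3LYP-D3(BJ)/def2-SVP in the gas phase that comes to 14.3 kcal/mol. Its single points on the two sides give a reaction energy of -67.9 kcal/mol in electronic energy between the separate, relaxed molecules of the two sides at ωB97X-D/def2-SVP//B3LYP-D3(BJ)/def2-SVP in the gas phase. Set against B3LYP-D3(BJ)/def2-SVP, ωB97X-D/def2-SVP//B3LYP-D3(BJ)/def2-SVP raises the barrier, counted from the separated molecules, by 3.2 kcal/mol, both in electronic energy in the gas phase.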